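`O=[C:3]=[CH:7]Br.C1CC([CH:4]=[O:2])C1`

Start with the bonds. Two bonds have to form, C7-C4 and C3-O2, and nothing breaks. C7-C3 drops to a single bond, and C4-O2 drops to a single bond as well. Where do you find these atoms? In the ketene `O=[C:3]=[CH:7]Br`, C3 and C7 are the two carbons of the cumulated chain, and C7 bears the bromine. In the aldehyde `C1CC([CH:4]=[O:2])C1`, C4 and O2 are the carbonyl carbon and its oxygen, and C4 bears the cyclobutane ring. Join C7 to C4 and C3 to O2, and a ring closes through C3, C7, C4 and O2: you have the product `O=[C:3]1[C@@H:7](Br)[C@H:4](C2CCC2)[O:2]1`.

The saddle point and the minima on both sides were optimised at B3LYP-D3(BJ)/def2-SVP in the gas phase. Every other level you meet today is a single-point energy on those geometries. What is open? How high is the barrier at the geometry's own level, and what is the reaction energy there? What does each other level give for these two numbers, and how large is each shift?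

You need a convention before any energy: the level is B3LYP-D3(BJ)/def2-SVP in the gas phase and the energies are given in electronic energy, unless something else is named; a barrier is counted from the separated molecules. How high is the saddle point, then? The calculation finds a barrier in electronic energy above the separated molecules at B3LYP-D3(BJ)/def2-SVP in the gas phase that comes to 12.5 kcal/mol. And the two sides of the step? Here the computed result is a reaction energy of -37.7 kcal/mol in electronic energy between the separate, relaxed molecules of the two sides at B3LYP-D3(BJ)/def2-SVP in the gas phase.

Now walk through the other levels, one functional after another, one basis set after another. Keep the basis set and leave out the dispersion term. On those geometries the calculation yields a barrier in electronic energy above the separated molecules at B3LYP/def2-SVP//B3LYP-D3(BJ)/def2-SVP in the gas phase that comes to 17.2 kcal/mol. For the whole step you get a reaction energy of -32.1 kcal/mol in electronic energy between the separate, relaxed molecules of the two sides at B3LYP/def2-SVP//B3LYP-D3(BJ)/def2-SVP in the gas phase. What does the dispersion term do here? At B3LYP-D3(BJ)/def2-SVP, in electronic energy, the D3(BJ) dispersion term lowers the barrier, counted from the separated molecules, by 4.7 kcal/mol.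

Next, put the dispersion term back and change the basis set. On the same geometries you now find a barrier in electronic energy above the separated molecules at B3LYP-D3(BJ)/6-31G(d)//B3LYP-D3(BJ)/def2-SVP in the gas phase that comes to 10.9 kcal/mol. Across the step you have a reaction energy of -39.0 kcal/mol in electronic energy between the separate, relaxed molecules of the two sides at B3LYP-D3(BJ)/6-31G(d)//B3LYP-D3(BJ)/def2-SVP in the gas phase. And the shift? In electronic energy in the gas phase, the change from B3LYP-D3(BJ)/def2-SVP to B3LYP-D3(BJ)/6-31G(d)//B3LYP-D3(BJ)/def2-SVP lowers the barrier, counted from the separated molecules, by 1.6 kcal/mol.

Take the other basis set. Here, on the same geometries, you find a barrier in electronic energy above the separated molecules at B3LYP-D3(BJ)/def2-TZVP//B3LYP-D3(BJ)/def2-SVP in the gas phase that comes to 14.9 kcal/mol. The two sides are separated by a reaction energy of -31.7 kcal/mol in electronic energy between the separate, relaxed molecules of the two sides at B3LYP-D3(BJ)/def2-TZVP//B3LYP-D3(BJ)/def2-SVP in the gas phase. What is the shift this time? In electronic energy in the gas phase, the change from B3LYP-D3(BJ)/def2-SVP to B3LYP-D3(BJ)/def2-TZVP//B3LYP-D3(BJ)/def2-SVP raises the barrier, counted from the separated molecules, by 2.4 kcal/mol.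

The last two levels bring in another functional, once with each of those two basis sets. Begin with the first pairing. On those geometries you arrive at a barrier in electronic energy above the separated molecules at M06-2X/6-31G(d)//B3LYP-D3(BJ)/def2-SVP in the gas phase that comes to 15.0 kcal/mol. For the step as a whole, you note a reaction energy of -42.7 kcal/mol in electronic energy between the separate, relaxed molecules of the two sides at M06-2X/6-31G(d)//B3LYP-D3(BJ)/def2-SVP in the gas phase. The shift? In electronic energy in the gas phase, the change from B3LYP-D3(BJ)/def2-SVP to M06-2X/6-31G(d)//B3LYP-D3(BJ)/def2-SVP raises the barrier, counted from the separated molecules, by 2.5 kcal/mol.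

That leaves the second pairing. On the same geometries you now have a barrier in electronic energy above the separated molecules at M06-2X/def2-TZVP//B3LYP-D3(BJ)/def2-SVP in the gas phase that comes to 17.9 kcal/mol. Write next to it a reaction energy of -36.6 kcal/mol in electronic energy between the separate, relaxed molecules of the two sides at M06-2X/def2-TZVP//B3LYP-D3(BJ)/def2-SVP in the gas phase. One shift remains for you to note: in electronic energy in the gas phase, the change from B3LYP-D3(BJ)/def2-SVP to M06-2X/def2-TZVP//B3LYP-D3(BJ)/def2-SVP raises the barrier, counted from the separated molecules, by 5.4 kcal/mol.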